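Take the bonds that have to be made and broken in `C[Si](C)(C)O[C:9]1=[CH:6][CH2:7]O[CH2:5]1>>C[Si](C)(C)O[c:9]1[cH:6][cH:7]o[cH:5]1.[H][H]`: H7-H5 forms, and H7-C7 and C5-H5 break. As drawn, from left to right, this step is a loss of dihydrogen from a five-membered ring (a 1,4-elimination across the ring).

What are you looking at on the left? The reactant, `C[Si](C)(C)O[C:9]1=[CH:6][CH2:7]O[CH2:5]1`, is a dihydrofuran: a ring of five atoms that runs C9, C6, C7, the ring oxygen, C5 and back to C9. Its ring double bond is C6-C9. On the right stand two molecules: `C[Si](C)(C)Oc1ccoc1`, a furan, and `[H][H]`, dihydrogen.

Where do the two departing hydrogens start? H7 sits on C7 and H5 sits on C5. Each of these is a methylene carbon, and each carries a second, unnamed hydrogen that stays on it. C7 and C5 are the two ring carbons bonded to the ring oxygen, so that oxygen stands between the carbons that give up hydrogen. H7 and H5 start on different ring atoms, and H7-H5 closes between them.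

What else sits at these atoms? Next to C5 stands C9, which carries the trimethylsilyloxy group: an oxygen bonded to C9 on one side and, on the other, to a silicon with three methyl groups. Next to C7 stands C6, which carries one hydrogen and no other group. You can see that the two ends of the elimination differ as drawn: C5 has the substituted carbon beside it, and C7 has the unsubstituted one.

And what becomes of the carbon framework? Take the furan in its alternating form. C7-C6 rises to a double bond, and C9-C5 rises to a double bond. C6-C9, the double bond of the reactant, drops to a single bond. Count the ring hydrogens as a check: five in the reactant, with two on C7, one on C6 and two on C5; three in the furan, with one on each of those carbons. The ring stays closed on both sides of the arrow: the ring oxygen remains bonded to C7 and C5, and C9 still bears its trimethylsilyloxy group.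

How far a bond has come means the share that it has made of its change in Wiberg bond order between the path's two ends; energies are electronic, at B3LYP-D3(BJ)/def2-SVP, in the gas phase, counted from the minimum at the reactant end of the path. 52.8 kcal/mol up to the saddle point, +16.0 kcal/mol from end to end of the path. The saddle point has H7-H5 at 1.05 Å (bond order 0.43), H7-C7 at 1.52 Å (bond order 0.46) and C5-H5 at 1.52 Å (bond order 0.45). On the mean the three forming and breaking bonds have come 49% of their way at the saddle point; the 128 steps of its class computed alike show a median of 47%, eight of ten between 45% and 55%: this step lies inside that span. Of these steps the half with a reaction energy of +10.1 kcal/mol or under has its saddle points at a median of 45%, the other half at 48%: in this class the bonds have come less far at the saddle points of the less uphill steps; this step is of the more uphill half. Its class beside two others computed alike, in the order of their median reaction energies; each gives that median and the median of how far the bonds have come at the saddle points: a 1,3-dipolar cycloaddition of a nitrile imine to an alkene, 273 steps: -56.0 kcal/mol, 23%; a retro-Diels-Alder loss of an alkene from a bicyclooctadiene to an arene, 43 steps: -10.3 kcal/mol, 50%; this step's class, 128 steps: +10.1 kcal/mol, 47%.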